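What the forecaster had in front of it: the structures, the bonds that change, the level and the medium, and not one number of the calculation. Here is the step as drawn, so I can read it again from the atoms later: `F[C:3]1=[C:5](Cl)[O:1][C:4](=[O:2])[C:6]1=[O:8]>>[O+:2]#[C-:4].F[C:3]([C:5](Cl)=[O:1])=[C:6]=[O:8]`

The step drawn here, read from left to right, is a loss of carbon monoxide from a furan-2,3-dione to an alpha-oxoketene.

The reactant is a five-membered ring. Going round it, O1 is bonded to C4, C4 to C6, C6 to C3, C3 to C5, and C5 back to O1. C3 carries the fluorine and C5 the chlorine. C4 bears O2 as a carbonyl group, C6 bears O8 as another, and those two carbonyl carbons sit side by side in the ring. O1-C4 and C4-C6 break. Both of them end on C4, so C4 leaves the ring with O2 as carbon monoxide. What stays behind is an open chain, with C6 and O8 as the ketene end and C5 with O1 and the chlorine as the acid chloride end. To get there, C6-C3 rises to a double bond, C3-C5 drops to a single bond, and O1-C5 rises to a double bond, while C4-O2 rises to a triple bond in the departing carbon monoxide.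

Now the forecaster's line of thought. The forecaster reasoned that C4-C6 was already weak, lying between two electron-poor carbonyl carbons. It expected that bond to be the more stretched one at the transition state, since its cleavage was what would let the ketene form. The forecaster thought that O1-C4 was shorter and stronger in the reactant, and it expected that bond to stretch less. O1-C4 would give way only once the carbon-carbon bond was largely gone. From this the forecaster guessed a length for each of the two bonds. The forecaster judged the loss of carbon monoxide from this conjugated dione ring to be thermally accessible but not facile, and it reasoned its way from there to a figure for the barrier. The forecaster reasoned that carbon monoxide would leave as a stable molecule beside an open-chain partner, so it expected a central transition state.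

Now to what the calculation does with all that, and the height of the climb is the thing to settle to begin with. Unless something else is named, barriers are counted from the minimum at the reactant end of the path and given in electronic energy, in the gas phase, at ωB97X-D/def2-TZVP//B3LYP-D3(BJ)/def2-SVP. Here the calculation arrives at a 23.8 kcal/mol barrier in electronic energy above the minimum at the reactant end of the path at ωB97X-D/def2-TZVP//B3LYP-D3(BJ)/def2-SVP in the gas phase. The blind forecast of 38.0 kcal/mol for the barrier in electronic energy above the minimum at the reactant end of the path at ωB97X-D/def2-TZVP//B3LYP-D3(BJ)/def2-SVP in the gas phase came out 14.2 kcal/mol too high.

Geometry comes next, starting with the reactant as a baseline for the two breaking bonds. The optimised ring has O1-C4 measuring 1.41 Å at the reactant end of the path and C4-C6 measuring 1.56 Å. Moving up to the saddle point, the carbon-oxygen bond gives O1-C4 measuring 2.25 Å at the transition state. The forecast of 1.75 Å for O1-C4 came out 0.50 Å too short. The carbon-carbon bond stands at C4-C6 measuring 2.01 Å. The forecast of 2.05 Å for C4-C6 came out 0.04 Å too long, which counts as a hit.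

Last question: what the saddle point looks like along the path. Charges are IAO charges and bond orders are Wiberg bond orders in the IAO basis, at B3LYP-D3(BJ)/def2-SVP. The two breaking bonds carry an O1-C4 bond order of 0.14 at the transition state and a C4-C6 bond order of 0.40. Read as progress, O1-C4 has covered 86% of the way to its product bond order, while C4-C6 has covered 54% of the way to its product bond order. O1-C4 is further along than C4-C6 at the transition state, and the pair comes with a synchronicity of 0.77 at the transition state. The blind forecast that C4-C6 would be the more stretched bond and would give way first does not hold. Along the chain that is being born, the computed structure has an O1-C5 bond order of 1.68 at the transition state, a C6-C3 bond order of 1.39 and a C3-C5 bond order of 1.16. The two carbonyl groups carry a C4-O2 bond order of 2.46 and a C6-O8 bond order of 1.94. The two breaking bonds have made 70% of their change in bond order on average. The path has a single stage. The blind forecast that the transition state would be central does not hold: the transition state is late.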